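`c1c(-n2c(NC(=O)NCc3c(Sc4ccc5[n:1]([c:3](-[c:6]6[cH:4]ccc(Cl)[c:9]6[OH:7])[n:8]n5)[cH:2]4)cccc3)cc(C(C)(C)C)n2)cccc1C`

A: Start with the rings. A methylbenzene ring sits on a nitrogen of a pyrazole, and that pyrazole carries a tert-butyl group and a urea. The urea runs through a methylene to a benzene ring, and a sulfur joins this ring to a fused pair, a five-membered triazole and a six-membered pyridine ring sharing N1. On C3 of the triazole hangs a chlorophenol ring.

B: Here it is: `c1c(-n2c(NC(=O)NCc3c(Sc4ccc5[n:1]([c:3](-[c:6]6[cH:4]ccc(Cl)[c:9]6[OH:7])[n:8]n5)[cH:2]4)cccc3)cc(C(C)(C)C)n2)cccc1C`

A: The moving part is C6-C3, the bond from the triazole to the chlorophenol ring. What happens here is a turn around the bond that joins two aromatic rings, through the plane. Next to the axis, N1 belongs to a fused ring, N8 is bare, C9 bears a hydroxy group and C4 bears a hydrogen. In the flat form C9 lines up with N8, and C4 with N1.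

B: The origin of the energies and geometries is OrbMol v2, which is a neural network potential.

A: The forecaster saw only the drawing and the motion. It reasoned that the chlorine pushed the hydroxy group on C9 toward the ring bond, aiming its hydrogen at N8, a good acceptor on an electron-rich fused triazole, and closing a six-membered hydrogen-bonded ring. That contact, with conjugation across C6-C3, seemed to it to favour a near-coplanar start, with H4 on C4 pressing past N1 toward H2 as the only opposition. It judged that the hydrogen bond would hold the twist to a modest value, with the hydroxy hydrogen a little out of the aryl plane to stay aimed at N8. It pictured the motion as a passage through the flat form, from one shallow well to its partner, with the hydrogen bond improving and angle splaying absorbing the worsening contact between the hydrogens. The barrier, it concluded, was a small bump, and the distant urea and thioether arm hardly counted.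

B: What came out of the calculation?

A: At the transition state the twist of one ring against the other comes to 2°; it is about 55° in the form it leaves and about 60° in the form it reaches. The dihedral angle C9-C6-C3-N1 measures -178° in the transition structure. For the twist at the start the forecast stood at 19°, about 36° too narrow. The potential mimics ωB97M-V in def2-TZVPD. On the edge where C9 faces N8, the closest contact at the saddle point is O7···N8 at 2.62 Å. Where C4 passes N1, the nearest approach is H4···H2 at 1.67 Å. C6-C3 is 1.47 Å in the form it leaves, 1.48 Å at the saddle point and 1.47 Å in the form it reaches. At the transition state the angle C4-C6-C3 comes to 123°; it is 120° in the form it leaves and 120° in the form it reaches.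

B: And the energy?

A: The scale is gas-phase electronic energy, from the starting form, unless said otherwise. The computation shows a 7.3 kcal/mol barrier in electronic energy and 9.6 kcal/mol as the free energy of activation at 298 K (low modes after Grimme). The barrier comes from a single starting conformer. On the barrier in electronic energy the forecaster said 0.9 kcal/mol, which is 6.4 kcal/mol too low.

B: Where does the turn end?

A: The end lies at 0.4 kcal/mol in electronic energy against the start, which counts as level. In free energy at 298 K the end lies at 1.3 kcal/mol against the start.

B: And the other route round?

A: The passage with C9 facing N1 was not computed.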